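The ring of atoms in which the bonds change is read from the reaction as drawn: `CO[B:8](OC)[CH2:3]/[CH:7]=[CH:6]/Cl.C=C[CH:9]=[O:1]>>C=C[C@@H:9]([C@H:6](Cl)[CH:7]=[CH2:3])[O:1][B:8](OC)OC`.

The step drawn here, read from left to right, is an allylboration of an aldehyde.

Which atoms make up that ring? There are six: B8, C3, C7, C6, C9 and O1, taken in that sequence. The first four belong to one reactant, the last two to the other.

What are the two reactants? One is a boronic ester, `CO[B:8]([CH2:3]/[CH:7]=[CH:6]/Cl)OC`. Its boron, B8, carries two methoxy groups and is bonded to the methylene carbon C3. A double bond joins C7 to C6, the chlorine stands on C6, and C3 and the chlorine are drawn trans across that double bond. The other reactant is propenal, `C=C[CH:9]=[O:1]`. Its aldehyde carbon C9 carries a vinyl group and is double-bonded to O1.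

What stands on the product side? There is one molecule, the borate ester `[CH2:3]=[CH:7][C@@H:6](Cl)[C@H:9](C=C)[O:1][B:8](OC)OC`, whose boron is bonded to three oxygens. C6 and C9 are neighbouring stereocentres in it, each with its configuration drawn. C6 holds the chlorine, and C9 holds the vinyl group of propenal.

Which bonds are new and which are gone? C6-C9 forms and B8-O1 forms, while C3-B8 breaks. C7-C3 rises to a double bond. C6-C7 drops to a single bond, and O1-C9 drops to a single bond.

A reaction energy here is the product side's energy less the reactant side's, taken between the separate, relaxed molecules of the two sides; geometries, harmonic frequencies and energies are all computed at B3LYP-D3(BJ)/def2-SVP in the gas phase; in this class two molecules become one; free energies are for ideal gases at 298.15 K, each species at 1 atm.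

A correction of +16.2 kcal/mol leads from this step's reaction energy of -42.8 kcal/mol in electronic energy to -26.6 kcal/mol in free energy.

+13.4 kcal/mol is the entropy term by itself: two freely moving molecules have become one, which trades translation and rotation for vibration; zero-point energy and thermal enthalpy make up the other +2.8 kcal/mol of the correction.

Class aside, over 22,021 computed steps in which two molecules become one, none larger than 28 non-hydrogen atoms, the middle one of the corrections is +18.1 kcal/mol; four in five stay between +16.1 kcal/mol and +19.7 kcal/mol; so a step of no known class is estimated by its electronic reaction energy plus 18.1 kcal/mol, with 2.0 kcal/mol as the margin. That count is mostly of cycloadditions, though, and a whole class of any kind can lie outside its margin, often at about 15 kcal/mol.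

+16.9 kcal/mol is the median correction of 98 counted steps of this one class; four in five of them lie from +15.9 kcal/mol to +18.5 kcal/mol; the step told here stands inside that range.

On a further step of the class the estimate of the reaction energy in free energy is its electronic reaction energy plus 16.9 kcal/mol, give or take 1.6 kcal/mol, that range's farthest reach from its median; a margin here is on the correction alone, not on the reaction energy's own accuracy.

Worked on this step, the rule by the count of molecules gives -24.7 kcal/mol; computed: -26.6 kcal/mol; 1.9 kcal/mol apart, inside the count's margin of 2.0 kcal/mol.

The class's rule yields -42.8 kcal/mol plus 16.9 kcal/mol, that is -25.9 kcal/mol, and leaves 0.7 kcal/mol to the computed -26.6 kcal/mol: inside the class's margin of 1.6 kcal/mol; here the class's rule comes nearer.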